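I take the step as drawn: `C[C:4]#[N+:7][CH-:2]/[CH:8]=[C:1](/C1OCCO1)[CH3:5]>>C/[CH:4]=[N:7]/[CH:2]=[CH:8]\[C:1](C1OCCO1)=[CH2:5]`. C4 carries a methyl group and stands at one end of a triple bond to N7. N7 bears the positive charge. C2, the other neighbour of N7, bears the negative charge and one hydrogen. C8 joins C2 to C1, and C8 holds a double bond to C1. C1 carries two groups. One group is a ring attached through the carbon between its two oxygens. The ring has five atoms, two of them oxygen. The other group on C1 is the methyl group of C5. H5 is one of its hydrogens.

The step drawn here, read from left to right, is a [1,6] shift of hydrogen from a methyl group, cis to the dipole on the far carbon of the vinyl group, to the nitrile carbon of a C-vinyl nitrile ylide, giving a 2-azatriene.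

Now I read the changes off the two sides. H5-C5 breaks. H5-C4 forms. C4 then holds the former H5 and its methyl group. C5-C1 rises to a double bond. C8-C2 rises to a double bond. C1-C8 drops to a single bond. C4-N7 drops to a double bond. C5 becomes a methylene end on C1. Both formal charges are gone from the drawn right side. The ring with the two oxygens is drawn alike on both sides.

That is all the drawing gives me. I now go to the calculation and walk the path from the reactant end, one point at a time. Unless something else is named, an energy here is an electronic energy at B3LYP-D3(BJ)/def2-SVP in the gas phase and a barrier is counted from the minimum at the reactant end of the path. Bond orders are Wiberg bond orders in the IAO basis and charges are IAO charges.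

H5 is the atom to watch, between C5 and C4. 50% of the way along the stretch of the path in which the bonds change, the electronic energy at B3LYP-D3(BJ)/def2-SVP in the gas phase lies 10.7 kcal/mol above the minimum at the reactant end of the path; H5-C4 measures 1.58 Å (bond order 0.23), H5-C5 measures 1.18 Å (0.70).

Where does the transition state lie? The transition state lies at 58% of the stretch of the path in which the bonds change.

How high is the barrier? The calculation has a barrier that comes to 11.8 kcal/mol above the minimum at the reactant end of the path, in electronic energy at B3LYP-D3(BJ)/def2-SVP in the gas phase. Beside it stands a barrier that comes to 13.4 kcal/mol above the minimum at the reactant end of the path, in electronic energy at ωB97M-V/def2-TZVP//B3LYP-D3(BJ)/def2-SVP in the gas phase.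

Is this transition state early, central or late? Early or late is judged here by the bond orders: on average the two forming and breaking bonds have come 43% of their way at the transition state (early under 40%, late over 60%), which makes it central; the place on the way, in per cent of the stretch, is a second measure. The path has a single stage.

I go on along the path and look at H5 again, at C4 and at C5. 97% of the way along the stretch of the path in which the bonds change, the electronic energy at B3LYP-D3(BJ)/def2-SVP in the gas phase lies 1.9 kcal/mol below the minimum at the reactant end of the path; H5-C4 measures 1.11 Å (bond order 0.86), H5-C5 measures 2.00 Å (0.05). At 97% of that stretch the path is not yet at its end: the energy there lies 14.4 kcal/mol above the minimum at the product end of the path. The calculation gives a reaction energy of -16.3 kcal/mol between the minima at the two ends of the path, in electronic energy at B3LYP-D3(BJ)/def2-SVP in the gas phase.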